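`C[c:11]1[n:3][cH:10][cH:8][n:4][n:7]1.CS[C:5](C)=[CH2:6]`

A methyl group on C11, a hydrogen atom each on C8 and C10, a methyl group and a methylthio group on C5, and two hydrogen atoms on C6: these are what stand at the reacting carbons in `C[c:11]1[n:3][cH:10][cH:8][n:4][n:7]1.CS[C:5](C)=[CH2:6]>>CS[C@@:5]1(C)[C@@H:8]2[CH:10]=[N:3][C@@:11](C)([N:7]=[N:4]2)[CH2:6]1`. As drawn, from left to right, this step is a Diels-Alder reaction of an azine with an alkene.

The azine is a six-membered ring of three nitrogen and three carbon atoms. Read round from C11, the ring runs through N3, C10, C8, N4 and N7 and back to C11. C11 thus stands between two nitrogen atoms, N3 and N7, and these are not neighbours of each other. N4 and N7 are neighbours, and N4 links that pair to C8. C8 and C10 are the two ring carbons that carry hydrogen, and C8 and C11 are separated by two ring atoms on either path round the ring. The alkene has a methylene end, C6, and a second carbon, C5, that carries no hydrogen and is bonded to sulfur.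

Two bonds form. C11-C6 joins the methyl-bearing ring carbon to the methylene end, and C8-C5 joins the hydrogen-bearing ring carbon to the sulfur-bearing alkene carbon. C6-C5 drops to a single bond. In the ring, C11-N7, C11-N3, N4-C8 and C10-C8 each drop to a single bond, while N7-N4 and N3-C10 each rise to a double bond. No bond breaks, and all three nitrogen atoms stay in the molecule.

What is new in `CS[C@:5]1(C)[CH2:6][C@@:11]2(C)[N:3]=[CH:10][C@@H:8]1[N:4]=[N:7]2` is a bicyclic frame: C8 and C11 are its bridgeheads, linked by three bridges of two atoms each, N7-N4, N3-C10 and C6-C5.

In this class two molecules meet at the saddle point; level, geometries and harmonic frequencies: B3LYP-D3(BJ)/def2-SVP, gas phase; both barriers count from the separated molecules. The energy that vibrations keep at absolute zero, the zero-point energy, differs between starting point and saddle point: that difference is added. 18.3 kcal/mol in electronic energy, 20.0 kcal/mol with zero-point energy: a correction of +1.7 kcal/mol. 223 reactions counted for the class: a median correction of +1.8 kcal/mol, four in five between +1.5 kcal/mol and +2.1 kcal/mol. Among these reactions a correction of +1.8 kcal/mol brought the electronic barrier to the one with zero-point energy, within a margin of 0.3 kcal/mol, in at least four cases in five. For this reaction the sum is 20.1 kcal/mol, the computed barrier 20.0 kcal/mol: a gap of 0.1 kcal/mol, inside the margin.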